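Two bonds are at stake in `CC(C)C[N+:5]([B-:2](F)(F)[CH2:9][CH:4]=[CH2:3])=[CH2:8]>>CC(C)C[N:5]([B:2](F)F)[CH2:8][CH2:3][CH:4]=[CH2:9]`: C3-C8 forms and C9-B2 breaks. In the same step, C4-C9 rises to a double bond, while C3-C4 and N5-C8 each drop to a single bond. That reaction carries an isobutyl group on N5. Its partner, `COC(=O)C[N+:5]([B-:2](F)(F)[CH2:9][CH:4]=[CH2:3])=[CH2:8]>>COC(=O)C[N:5]([B:2](F)F)[CH2:8][CH2:3][CH:4]=[CH2:9]`, differs in one place: N5 carries a (methoxycarbonyl)methyl group. Everything else is identical. N5 is bonded to C8, the carbon that takes on the new bond, and to B2, the atom that gives up C9. The varied group stands next to both and on neither of them. What does this exchange do to the barrier? Does either bond respond at the transition state, and where does each step end?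

Throughout, unless something else is named, an energy here is an electronic energy at ωB97M-V/def2-TZVP on geometries from B3LYP-D3(BJ)/def2-SVP in the gas phase and a barrier is counted from the reactant at its lowest located minimum. The calculation on the pair finds that going from the (methoxycarbonyl)methyl member to the isobutyl member raises the barrier in electronic energy above the reactant at its lowest located minimum at ωB97M-V/def2-TZVP//B3LYP-D3(BJ)/def2-SVP in the gas phase by 1.9 kcal/mol, from 13.7 kcal/mol to 15.6 kcal/mol.

Now the two saddle points. At each, the reacting atoms form a ring of six atoms, in a boat shape. For what follows, charges are IAO charges and bond orders are Wiberg bond orders in the IAO basis, at B3LYP-D3(BJ)/def2-SVP. Take C9-B2, on the boron next to N5: how far has it come in each member? Then C3-C8, on the carbon next to N5: how far has it come, and what charges do C3, C9, B2 and C8 carry? Across the pair, the two members are about the same in the mean share of their change in bond order that the two forming and breaking bonds have made, the charge on C3, the charge on C9, the charge on B2 and the charge on C8, all at the transition state. Looking at one member alone, C3-C8 and C9-B2 are about equally far along at the transition state of the isobutyl member.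

How evenly do the two bonds change in each member? Here the synchronicity at the transition state of the (methoxycarbonyl)methyl member, 0.92, is smaller than that at the transition state of the isobutyl member, 0.98.

Each step ends at a boron with three neighbours, bonded to N5, in `C=CCCN(CC(C)C)B(F)F` and in `C=CCCN(CC(=O)OC)B(F)F`. For these two products, the reaction energy in electronic energy between the reactant and the product, each at its lowest located minimum at ωB97M-V/def2-TZVP//B3LYP-D3(BJ)/def2-SVP in the gas phase for the (methoxycarbonyl)methyl member, -27.6 kcal/mol, is lower than that for the isobutyl member, -25.2 kcal/mol.

One further pair of barriers closes the case: the barrier in electronic energy above the reactant at its lowest located minimum at B3LYP-D3(BJ)/def2-SVP in the gas phase for the (methoxycarbonyl)methyl member, 10.6 kcal/mol, and that for the isobutyl member, 11.1 kcal/mol, are about the same.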